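In `CC(C)(C)[C:9]1=[C:8](c2ncco2)[C:3](=[O:4])[C:5](=[O:10])[O:7]1>>CC(C)(C)[C:9]([C:8](c1ncco1)=[C:3]=[O:4])=[O:7].[C-:5]#[O+:10]`, a tert-butyl group sits on C9 and an oxazole ring sits on C8, joined to it through the ring carbon that lies between the oxazole nitrogen and the oxazole oxygen. The step drawn here, read from left to right, is a loss of carbon monoxide from a furan-2,3-dione to an alpha-oxoketene.

The central ring of the reactant has five members: four carbon atoms and one oxygen atom. Within it, C9 and C8 are joined by a double bond, and C9 also carries the ring oxygen O7. The two carbonyl carbons are C3, bonded to C8 and bearing O4, and C5, bearing O10. C5 is bonded to C3, to O7 and to O10.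

Two bonds break, O7-C5 and C5-C3, and both end at C5. The ring opens, and C5 leaves with O10 as carbon monoxide, drawn with a triple bond between these two atoms, a formal negative charge on C5 and a formal positive charge on O10.

The other product is an open chain. O7-C9 rises to a double bond, and C9 is a ketone carbon in this molecule, bonded to the tert-butyl group and to C8. C8-C9 drops to a single bond, and C3-C8 rises to a double bond. C3 is the central carbon of the ketene unit, with double bonds to C8 and O4. No pair of atoms that stood apart in the reactant is joined in either product.

Reaction energies are differences between the separate, relaxed molecules of the two sides; the comparison is of electronic energies in the gas phase; the two levels differ in how the energy is computed, not in the structures: the geometries are those of B3LYP-D3(BJ)/def2-SVP. From B3LYP-D3(BJ)/def2-SVP to B3LYP-D3(BJ)/def2-TZVP this step's reaction energy goes from 24.6 kcal/mol to 17.7 kcal/mol; that is a shift of -6.9 kcal/mol. For this class (350 counted steps), the median shift is -6.6 kcal/mol and eight of ten fall between -7.7 kcal/mol and -6.1 kcal/mol; this step, one of those counted, lies inside that span. Given a further step of the class, take 6.6 kcal/mol off the value at B3LYP-D3(BJ)/def2-SVP, and the result estimates that step's reaction energy at B3LYP-D3(BJ)/def2-TZVP, allowing 1.1 kcal/mol (how far that span reaches from its median); what the margin covers is the shift's spread among the counted steps, not the error of either level. This step by the rule: 24.6 kcal/mol less 6.6 kcal/mol comes to 18.0 kcal/mol; at B3LYP-D3(BJ)/def2-TZVP the calculation gives 17.7 kcal/mol; the difference, 0.3 kcal/mol, is inside the margin.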